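In the reactant `C[C@@H:6](O)[C:1](N)=[O:5]`, C6 is a stereocentre that carries a methyl group, a hydroxyl group and a hydrogen, and it is bonded to the carbonyl carbon C1. C1 in turn bears an amino group and the doubly bonded oxygen O5. In the product `C[C@@H:6](O)[O+:5]=[C-:1]N`, C6 keeps its methyl and hydroxyl groups but is attached to O5, while C1 is left with only the amino group and O5 as neighbours and is drawn with a formal negative charge against a positive one on O5. Between the two drawings C6-O5 forms and C6-C1 breaks. The three reacting atoms form a ring of three at the transition state.

The forecaster pictured a shift of C6 from carbon to oxygen in a tight arrangement with poor orbital overlap, and it reasoned that this should make the barrier large. It thought that the hydroxyl and methyl groups on C6 could stabilise cationic or radical character on the migrating carbon, so that the barrier should be somewhat reduced. The forecaster reasoned that C6 would be largely detached from C1 and only weakly bound to O5 at the transition state. It therefore expected the cleavage of C6-C1 to be further along there than the formation of C6-O5.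

The saddle point and the energies at B97-D3/def2-mSVP are those of the data set of Grambow, Pattanaik and Green: electronic energies in the gas phase, each side as the set optimised it. The set checked that the motion of the imaginary mode fits the bonds that change and reports no path followed down from the saddle point. Bond orders (Wiberg, IAO basis) and IAO charges are ours, at B3LYP-D3(BJ)/def2-SVP on the set's geometries, as is any energy named at that level.

The optimised saddle point has lengths of 1.95 Å for C6-O5 and 2.01 Å for C6-C1 at the transition state. For reference, the calculation places C6-C1 at 1.55 Å in the reactant and C6-O5 at 1.51 Å in the product. On the new carbon-oxygen contact, the blind forecast of 1.95 Å for C6-O5 at the transition state came out exactly right, which counts as a hit. The forecast of 2.05 Å for C6-C1 came out 0.04 Å too long, which counts as a hit.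

How far has each bond come? In terms of bond order, C6-O5 stands at 35% of its change in bond order, and C6-C1 stands at 60% of its change in bond order. As to the position of the transition state between the two sides, the saddle point is central. The comparison of the two bonds: the blind forecast that C6-C1 would be further along than C6-O5 at the transition state has the numbers leaning in its favour: they put C6-C1 ahead, though not by enough on every measure for a firm call.

What does the migrating carbon carry at this geometry? The charge analysis assigns a charge of 0.05 e on C6 in the reactant and a charge of 0.26 e on C6 at the transition state.

The energies come next. The computed profile shows an 89.2 kcal/mol barrier above the reactant. Regarding its height, the blind forecast of 83.0 kcal/mol for the barrier came out 6.2 kcal/mol too low. The two sides differ by a 43.2 kcal/mol reaction energy. For the way back the calculation leaves a reverse barrier of 45.9 kcal/mol above the product.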